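Start with the drawing of `CCC[N-:2]/[N+:3](C)=[N:8]/C`. It is an open chain of three nitrogens. N2 at one end carries the propyl group and the formal negative charge. N3 in the middle carries a methyl group and the formal positive charge. N8 at the other end carries a methyl group of its own and is drawn double-bonded to N3. The two ends of the chain are therefore not alike: one has propyl and the charge, the other has methyl and the double bond. The partner is `FC(F)(F)[C:1]#[CH:4]`. C1 carries the trifluoromethyl group, C4 carries the one hydrogen, and the triple bond joins them.

Two ends on one side and two carbons on the other give two ways of joining them. N3 forms no new bond in either case. On path 1, N8-C4 and N2-C1 form: `CCC[N-:2]/[N+:3](C)=[N:8]/C.FC(F)(F)[C:1]#[CH:4]>>CCC[N:2]1[N:3](C)[N:8](C)[CH:4]=[C:1]1C(F)(F)F`. On path 2, N8-C1 and N2-C4 form: `CCC[N-:2]/[N+:3](C)=[N:8]/C.FC(F)(F)[C:1]#[CH:4]>>CCC[N:2]1[N:3](C)[N:8](C)[C:1](C(F)(F)F)=[CH:4]1`. Either way the product is a ring of five atoms, with three nitrogens and two carbons. In `CCC[N:2]1[C:1](C(F)(F)F)=[CH:4][N:8](C)[N:3]1C` the carbon with the trifluoromethyl group is bonded to the propyl nitrogen, and C4 is bonded to N8. In `CCC[N:2]1[CH:4]=[C:1](C(F)(F)F)[N:8](C)[N:3]1C` the carbon with the trifluoromethyl group is bonded to N8, and C4 is bonded to the propyl nitrogen. In both products N8-N3 drops to a single bond, the link between C1 and C4 is drawn as a double bond, and the formal charges are gone. Same atoms, same count of new bonds: the fork is purely a matter of which end meets which carbon.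

What would one expect from the structures alone? The trifluoromethyl group should polarise the triple bond, and C4 should be the carbon that a nucleophile prefers. The forecaster reasoned that N2, written as the anion, should be the more nucleophilic end of the chain, which is probably mistaken, since resonance shares the negative charge about equally between N2 and N8. From that premise it reasoned that N2 should pair with C4. Path 1 was thought to set N2 against C1 in an electronic mismatch, and the propyl chain should add a penalty beside the trifluoromethyl group. The forecaster expected that path 2 would have the lower barrier.

Barriers are counted from the separated molecules; unless something else is named they are given in electronic energy, in the gas phase, at ωB97M-V/def2-TZVP//B3LYP-D3(BJ)/def2-SVP. On the barriers of the two paths, the blind forecast that path 2 would have the lower barrier does not hold: the barrier in electronic energy above the separated molecules at ωB97M-V/def2-TZVP//B3LYP-D3(BJ)/def2-SVP in the gas phase on path 2, 12.0 kcal/mol, and that on path 1, 11.9 kcal/mol, are about the same.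

Now the saddle points themselves. On each path the reacting atoms form a ring of five atoms at the transition state. Bond orders are Wiberg bond orders in the IAO basis, at B3LYP-D3(BJ)/def2-SVP.

Take path 1 to its transition state. N2-C1 at the transition state of path 1, 2.25 Å, is longer than N8-C4, 2.08 Å. As for how far these two bonds have come, N8-C4 stands at 33% of its change in bond order at the transition state of path 1, while N2-C1 stands at 26% of its change in bond order.

The same two questions go to path 2, with the ends of the chain swapped over the alkyne carbons. N2-C4 at the transition state of path 2, 2.13 Å, is shorter than N8-C1, 2.19 Å. In terms of bond order, N8-C1 stands at 28% of its change in bond order at the transition state of path 2, while N2-C4 stands at 33% of its change in bond order.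

Back to the common zero, with the two paths side by side: the barrier in electronic energy above the separated molecules at ωB97M-V/def2-TZVP//B3LYP-D3(BJ)/def2-SVP in the gas phase of path 1 and that of path 2 lie 0.1 kcal/mol apart, which counts as about the same. Path 1 and path 2 lie too close to name a winner.

Where do the saddle points sit along each path? The transition state is early in both paths.

Then the far side of the saddle points, the two ring products. For these, the reaction energy in electronic energy between the separate, relaxed molecules of the two sides at ωB97M-V/def2-TZVP//B3LYP-D3(BJ)/def2-SVP in the gas phase on path 2, -60.2 kcal/mol, and that on path 1, -60.8 kcal/mol, are about the same.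

One last look, at the level of the geometries themselves: the barrier in electronic energy above the separated molecules at B3LYP-D3(BJ)/def2-SVP in the gas phase on path 2, 7.0 kcal/mol, and that on path 1, 7.3 kcal/mol, are about the same.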